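When `C=C/C=C/C#N` and `CC(=O)/C=C/Cl` react, which way round can they join, and how do the possible paths compare?

Let's begin with the fork. All four paths start from the same two structures, the diene `N#C/[CH:5]=[CH:1]/[CH:4]=[CH2:8]` and the alkene `CC(=O)/[CH:3]=[CH:9]/Cl`. In the diene, C5 carries the cyano group and C8 is the methylene end, with C1 and C4 between them. In the alkene, C3 carries the acetyl group and C9 carries the chlorine. Each path closes a six-membered ring through two new carbon-carbon bonds.

The paths differ in how the ends pair up. On the two ortho paths, C8-C9 forms and C5-C3 forms, which puts the cyano and acetyl groups on neighbouring ring carbons. On the two meta paths, C8-C3 forms and C5-C9 forms, which puts the chlorine-bearing carbon between those two groups. On all four, C4-C1 rises to a double bond, while C8-C4, C1-C5 and C3-C9 each drop to a single bond.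

Each pairing also comes under two names, endo and exo. That gives four products: exo ortho `CC(=O)[C@H]1[C@H](Cl)CC=C[C@@H]1C#N`, endo meta `CC(=O)[C@@H]1CC=C[C@H](C#N)[C@H]1Cl`, endo ortho `CC(=O)[C@H]1[C@@H](C#N)C=CC[C@@H]1Cl` and exo meta `CC(=O)[C@@H]1CC=C[C@@H](C#N)[C@H]1Cl`.

Three questions are open. How far has each new bond come at its transition state? What barrier does each path have? Do the two new bonds of a path keep equal pace?

One word on terms: by bond order is meant the Wiberg bond order in the IAO basis, by charge the IAO charge, at B3LYP-D3(BJ)/def2-SVP.

Start with the exo ortho path. In the optimised structure, C8-C9 has covered 45% of the way to its product bond order at the transition state of the exo ortho path, and C5-C3 has covered 27% of the way to its product bond order. For the energies, energies are given in electronic energy at ωB97M-V/def2-TZVP//B3LYP-D3(BJ)/def2-SVP in the gas phase, unless something else is named, and a barrier is counted from the separated molecules. In the calculation, this path has a 17.4 kcal/mol barrier in electronic energy above the separated molecules at ωB97M-V/def2-TZVP//B3LYP-D3(BJ)/def2-SVP in the gas phase on the exo ortho path.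

Now take the endo meta path, which joins C8 to C3 and C5 to C9. Here C8-C3 has covered 36% of the way to its product bond order at the transition state of the endo meta path, and C5-C9 has covered 37% of the way to its product bond order. The computed path comes to an 18.4 kcal/mol barrier in electronic energy above the separated molecules at ωB97M-V/def2-TZVP//B3LYP-D3(BJ)/def2-SVP in the gas phase on the endo meta path.

The endo ortho path returns to the pairing of C8 with C9 and C5 with C3. On this path, C8-C9 has covered 47% of the way to its product bond order at the transition state of the endo ortho path, and C5-C3 has covered 25% of the way to its product bond order. The calculation shows a 16.8 kcal/mol barrier in electronic energy above the separated molecules at ωB97M-V/def2-TZVP//B3LYP-D3(BJ)/def2-SVP in the gas phase on the endo ortho path.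

Then comes the exo meta path, which again joins C8 to C3 and C5 to C9. Here C8-C3 has covered 37% of the way to its product bond order at the transition state of the exo meta path, and C5-C9 has covered 37% of the way to its product bond order. This path has an 18.5 kcal/mol barrier in electronic energy above the separated molecules at ωB97M-V/def2-TZVP//B3LYP-D3(BJ)/def2-SVP in the gas phase on the exo meta path.

Now set the four side by side. Across them the calculation finds a range of 1.7 kcal/mol between the lowest and the highest value of the barrier in electronic energy above the separated molecules at ωB97M-V/def2-TZVP//B3LYP-D3(BJ)/def2-SVP in the gas phase in the series. Looking at the two ortho paths, the barrier in electronic energy above the separated molecules at ωB97M-V/def2-TZVP//B3LYP-D3(BJ)/def2-SVP in the gas phase of the endo ortho path and that of the exo ortho path lie 0.6 kcal/mol apart, which counts as about the same. The endo ortho path and the exo ortho path lie too close to name a winner. Keeping the endo name and changing the pairing, going from the endo meta path to the endo ortho path lowers the barrier in electronic energy above the separated molecules at ωB97M-V/def2-TZVP//B3LYP-D3(BJ)/def2-SVP in the gas phase by 1.6 kcal/mol, from 18.4 kcal/mol to 16.8 kcal/mol. Next, the exo meta path: the barrier in electronic energy above the separated molecules at ωB97M-V/def2-TZVP//B3LYP-D3(BJ)/def2-SVP in the gas phase on the exo meta path, 18.5 kcal/mol, is higher than that on the endo ortho path, 16.8 kcal/mol. One cross-pair remains: the barrier in electronic energy above the separated molecules at ωB97M-V/def2-TZVP//B3LYP-D3(BJ)/def2-SVP in the gas phase on the endo meta path, 18.4 kcal/mol, and that on the exo ortho path, 17.4 kcal/mol, are about the same.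

What sort of transition states are these? In the calculation, the transition state is early in all four paths.

And the pace of the two new bonds? On the ortho side, at the transition state of the exo ortho path, C8-C9 is further along than C5-C3. The endo partner reads alike in its own terms: at the transition state of the endo ortho path, C5-C3 is less advanced than C8-C9. On the meta side, at the transition state of the endo meta path, C5-C9 and C8-C3 are about equally far along.

What charges do the two alkene carbons carry? The calculation places -0.11 e on C9 at the transition state of the endo ortho path and -0.18 e on C3. The endo meta path has -0.19 e on C3 at the transition state of the endo meta path and -0.11 e on C9.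

That leaves the products of the four paths. In rising order of the reaction energy in electronic energy between the separate, relaxed molecules of the two sides at ωB97M-V/def2-TZVP//B3LYP-D3(BJ)/def2-SVP in the gas phase: the exo ortho path, -45.2 kcal/mol; the exo meta path, -43.5 kcal/mol, and the endo meta path, -43.2 kcal/mol, and the endo ortho path, -42.7 kcal/mol, about the same.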